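Which bonds have to be broken and made in `CC(=O)O/C(C)=[C:5]1/[CH2:3][C:1](=O)[O:9]1>>CC(=O)OC(C)=[C:5]=[CH2:3].O=[C:1]=[O:9]`? The step drawn here, read from left to right, is a loss of carbon dioxide from a 4-alkylidene beta-lactone to an allene. You break two bonds, C3-C1 and O9-C5. What do they belong to? The reactant has a four-membered ring of C1, C3, C5 and O9, and both bonds lie in that ring. What sits at each ring atom? C1 is a carbonyl carbon, with its doubly bonded oxygen outside the ring. C3 is a methylene carbon with two hydrogens. O9 is the ring oxygen, joined to C1 and C5. C5 carries a double bond out of the ring to a carbon that bears a methyl group and the oxygen of an acetate ester. And what is new on the right? C3-C5 rises to a double bond, so C5 stands between two double bonds in the allene `[CH2:3]=[C:5]=C(C)OC(C)=O`, with C3 as its methylene end. C1-O9 rises to a double bond, and C1, bearing its two oxygens alone, leaves as carbon dioxide, `O=C=O`. Geometries from B3LYP-D3(BJ)/def2-SVP; on them electronic energies in the gas phase, barriers from the reactant at its lowest located minimum. From M06-2X/def2-TZVP to ωB97M-V/def2-TZVP this step's barrier goes from 54.1 kcal/mol to 52.9 kcal/mol: by -1.2 kcal/mol. The moves of 62 steps computed alike in its class have the median -1.1 kcal/mol; between -1.4 kcal/mol and -0.8 kcal/mol fall eight of ten moves: this step lies inside that span. The barrier at ωB97M-V/def2-TZVP of a next step computed alike is estimated by its barrier at M06-2X/def2-TZVP with the class's median added, give or take 0.3 kcal/mol: among the steps counted the allowance covered eight of ten or more. Left as they are, this step's two barriers are 1.2 kcal/mol apart; the sum comes to 53.0 kcal/mol with the median, 0.1 kcal/mol away: within the allowance. The 62 steps counted include this step.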